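Which number is the barrier of the step below, and how does it vary with the kind of energy and the level of theory?

The step is `Br[c:1]1o[cH:2][cH:6][cH:9]1.O=C/[CH:5]=[CH:4]/c1ccco1>>O=C[C@H:5]1[C@@:1]2(Br)O[C@H:2]([CH:6]=[CH:9]2)[C@@H:4]1c1ccco1`. In the furan ring of `Br[c:1]1[cH:9][cH:6][cH:2]o1`, C1 carries the bromine and is bonded to the ring oxygen and to C9. C2 is the other carbon on that oxygen; it carries hydrogen and is bonded to C6. In `O=C/[CH:5]=[CH:4]/c1ccco1`, C5 carries the formyl group and C4 carries a furyl ring. Two bonds form, C1-C5 and C2-C4. C5-C4 drops to a single bond, C1-C9 and C6-C2 each drop to a single bond, and C9-C6 rises to a double bond. As drawn, from left to right, this step is a Diels-Alder reaction. The reacting atoms form a ring of six atoms at the transition state, which is exo with the formyl group as reference.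

The forecaster reasoned that the bromine would deactivate the furan mildly. It reasoned that the conjugated carbonyl should keep the aldehyde a good electron acceptor. It expected a barrier in the usual range for an activated furan. The forecaster reasoned that the reaction energy would weigh the furan ring given up against two pi bonds traded for two sigma bonds. It expected the brominated bridgehead to trim the energy released, and it thought dispersion between the furyl group and the bicyclic core should compensate in part. It expected the adduct to lie below the separated molecules.

For the numbers, energies are given in electronic energy at ωB97M-V/def2-TZVP//B3LYP-D3(BJ)/def2-SVP in the gas phase and a barrier is counted from the separated molecules, unless something else is named. The calculation arrives at a 21.9 kcal/mol barrier above the separated molecules, in electronic energy at ωB97M-V/def2-TZVP//B3LYP-D3(BJ)/def2-SVP in the gas phase. The blind forecast of 22.5 kcal/mol for the barrier in electronic energy above the separated molecules at ωB97M-V/def2-TZVP//B3LYP-D3(BJ)/def2-SVP in the gas phase lies 0.6 kcal/mol over the calculated value and counts as a hit.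

Now the kind of energy. With zero-point energy the step has a 22.7 kcal/mol barrier above the separated molecules, in electronic energy with zero-point energy at ωB97M-V/def2-TZVP//B3LYP-D3(BJ)/def2-SVP in the gas phase. Enthalpy brings a 22.2 kcal/mol barrier above the separated molecules, in enthalpy at ωB97M-V/def2-TZVP//B3LYP-D3(BJ)/def2-SVP in the gas phase. The harmonic free energy comes to a 35.9 kcal/mol barrier above the separated molecules, in free energy (harmonic, 1 atm) at ωB97M-V/def2-TZVP//B3LYP-D3(BJ)/def2-SVP in the gas phase. The treatment of low modes after Grimme places each vibration's entropy between that of a harmonic oscillator and that of a free rotor, closer to the rotor the softer the vibration, while zero-point energy and enthalpy stay harmonic. This treatment gives a 36.9 kcal/mol barrier above the separated molecules, in free energy (low modes after Grimme, 1 atm) at ωB97M-V/def2-TZVP//B3LYP-D3(BJ)/def2-SVP in the gas phase. With the other standard state, the two treatments show a 34.0 kcal/mol barrier above the separated molecules, in free energy (harmonic, 1 M) at ωB97M-V/def2-TZVP//B3LYP-D3(BJ)/def2-SVP in the gas phase and a 35.0 kcal/mol barrier above the separated molecules, in free energy (low modes after Grimme, 1 M) at ωB97M-V/def2-TZVP//B3LYP-D3(BJ)/def2-SVP in the gas phase.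

Next comes the level of theory. Keeping the structures of the saddle point and of the minima on both sides as B3LYP-D3(BJ)/def2-SVP gave them, the barrier in electronic energy above the separated molecules in the gas phase is 20.5 kcal/mol at B3LYP-D3(BJ)/def2-SVP, 24.9 kcal/mol at B3LYP-D3(BJ)/def2-TZVP, 16.5 kcal/mol at PBE0-D3(BJ)/def2-SVP, 21.0 kcal/mol at ωB97X-D/def2-SVP and 21.9 kcal/mol at ωB97M-V/def2-TZVP. Set against the level of the geometries, going from B3LYP-D3(BJ)/def2-SVP to B3LYP-D3(BJ)/def2-TZVP//B3LYP-D3(BJ)/def2-SVP, in electronic energy in the gas phase, raises the barrier, counted from the separated molecules, by 4.4 kcal/mol. In the same comparison, going from B3LYP-D3(BJ)/def2-SVP to PBE0-D3(BJ)/def2-SVP//B3LYP-D3(BJ)/def2-SVP, in electronic energy in the gas phase, lowers the barrier, counted from the separated molecules, by 4.0 kcal/mol. The third comparison is this: going from B3LYP-D3(BJ)/def2-SVP to ωB97X-D/def2-SVP//B3LYP-D3(BJ)/def2-SVP, in electronic energy in the gas phase, moves the barrier, counted from the separated molecules, by 0.5 kcal/mol: the two values count as about the same.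

The step leads to the adduct `O=C[C@@H]1[C@@H](c2ccco2)[C@H]2C=C[C@]1(Br)O2`. The path ends with a -5.4 kcal/mol reaction energy between the minima at the two ends of the path, in electronic energy at ωB97M-V/def2-TZVP//B3LYP-D3(BJ)/def2-SVP in the gas phase. The same minima carry a 4.7 kcal/mol reaction energy between the minima at the two ends of the path, in electronic energy at B3LYP-D3(BJ)/def2-SVP in the gas phase. The separate molecules show a -9.8 kcal/mol reaction energy between the separate, relaxed molecules of the two sides, in electronic energy at ωB97M-V/def2-TZVP//B3LYP-D3(BJ)/def2-SVP in the gas phase. The blind forecast of -10.5 kcal/mol for the reaction energy in electronic energy between the separate, relaxed molecules of the two sides at ωB97M-V/def2-TZVP//B3LYP-D3(BJ)/def2-SVP in the gas phase lies 0.7 kcal/mol under the calculated value and counts as a hit.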